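At the reactant end of the path stands `CCCC[C:9](CCCC)=[O+:7][O-:1]`. Its central carbon, C9, carries two straight butyl chains and is joined by a double bond to O7. O7 bears the formal positive charge and is singly bonded to the terminal oxygen O1, which bears the formal negative charge. C9 and O1 are linked only through O7, so the three atoms form an open chain, and the molecule as a whole is neutral. The structure at the other side is `CCCC[C:9]1(CCCC)[O:7][O:1]1`. The step drawn here, read from left to right, is a closure of a carbonyl oxide to a dioxirane. Both sides hold the same atoms. On the right, C9, O7 and O1 make up a three-membered ring, and each atom there is free of formal charge. C9 now carries four single bonds, two to the butyl chains, one to O7 and one to O1. Each oxygen has two single bonds, both within the ring. Comparing the two drawings, one new bond appears: C9-O1 forms. C9-O7 drops to a single bond. The butyl chains are drawn alike on both sides.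

Energies and distances lie outside the drawings and come from the calculation. Here, what follows is electronic energy at B3LYP-D3(BJ)/def2-SVP in the gas phase wherever nothing else is named, with each barrier counted from the minimum at the reactant end of the path. Likewise, bond orders are Wiberg bond orders in the IAO basis and charges are IAO charges. Along the path the bonds change in one stage. How high is the barrier between the two ends of the path? The calculation gives a barrier in electronic energy above the minimum at the reactant end of the path at B3LYP-D3(BJ)/def2-SVP in the gas phase that comes to 21.4 kcal/mol. Beside it stands a barrier in electronic energy above the minimum at the reactant end of the path at ωB97M-V/def2-TZVP//B3LYP-D3(BJ)/def2-SVP in the gas phase that comes to 19.9 kcal/mol. Where does the transition state lie? The transition state comes at 5% of the stretch of the path in which the bonds change. How far has the bond change come there? Judged by how far the bond change has come at the transition state, 10% (under 40% early, over 60% late), the transition state is early; the per cent of the stretch says where it lies on the way, which is another measure.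

Which distance separates C9 from O1 in the neighbourhood of the barrier top? 3% into the stretch of the path in which the bonds change, the electronic energy at B3LYP-D3(BJ)/def2-SVP in the gas phase stands at 21.4 kcal/mol above the minimum at the reactant end of the path; C9-O1 is 2.02 Å long (bond order 0.35). Where along the stretch does C9-O1 reach the midpoint of its change? C9-O1 reaches half of its change at 40% of the stretch of the path in which the bonds change. The bond to look at is again C9-O1. 93% into the stretch of the path in which the bonds change, the electronic energy at B3LYP-D3(BJ)/def2-SVP in the gas phase stands at 5.2 kcal/mol below the minimum at the reactant end of the path; C9-O1 is 1.50 Å long (bond order 0.87). The point at 93% of that stretch is not the path's end: its energy stands 14.5 kcal/mol above the minimum at the product end of the path. The step as a whole comes with a -19.7 kcal/mol reaction energy in electronic energy between the minima at the two ends of the path at B3LYP-D3(BJ)/def2-SVP in the gas phase.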